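Study notes on one step, drawn as `c1c2nn[nH]c2ccc1Nc1[c:2]([cH:5][cH:1]c(n1)N1CCS(CC1)(=O)=O)NS(=O)(N(C)C)=O.[CH3:3]>>[C@@H:5]1([C:2](=C(N=C(N2CCS(=O)(=O)CC2)[CH:1]1)Nc1cc2nn[nH]c2cc1)NS(=O)(=O)N(C)C)[CH3:3]`.

The forecaster's first thought was that the methyl radical would attack an unsubstituted ring carbon and make a new sigma bond at C5. In kind, the step is an addition of a small carbon radical to a carbon of a six-membered aromatic ring.

The forecaster reasoned that the new sigma bond should largely repay what the ring gives up. It expected a clearly exothermic step, and that should make the transition state early. The forecaster thought that a radical this small should meet some hindrance from the sulfamide nitrogen on C2 and not much else. The forecaster expected mixed effects from the substituents. It reasoned that the amino groups would do nothing special for a weakly nucleophilic radical. It reasoned that the ring nitrogen should lower the acceptor level of the ring and share spin in the adduct. It expected the amino group on the carbon next to C1 and the sulfamide nitrogen on C2 to stabilise the delocalised radical, though it was probably mistaken about that amino group, whose carbon is meta to the site of attack and carries little of the spin. In the forecaster's view, those effects should place the barrier close to, or slightly below, that for methyl addition to a simple arene. The forecaster reasoned that the lack of a zero-point term would help, and that dispersion attraction to this large substrate should help slightly. The forecaster expected C5-C3 to be long at such an early transition state.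

Now the drawn sides. The ring of the substrate has six atoms, C5 sits between C1 and C2, and C5 carries one hydrogen. In the product C5 carries C3 as well. The C5-C3 bond forms, and the C5-C1 and C2-C5 bonds each drop to a single bond.

Next, the energies. For these, gas-phase electronic energy is meant, measured from the separate molecules. Behind both geometries and energies stands the neural network potential OrbMol v2.

The computation returns a 14.2 kcal/mol barrier. The blind guess of 7.5 kcal/mol for the barrier was 6.7 kcal/mol too low. For the overall balance, the step has a reaction energy of -9.4 kcal/mol between the separated, relaxed molecules of both sides. The barrier is that of one initial conformer.

Now the ring bonds at C5. One of them shows C5-C1 measuring 1.38 Å in the path's first minimum, then C5-C1 measuring 1.41 Å at the transition state, then C5-C1 measuring 1.50 Å at the path's product end. The other ring bond at C5 shows C2-C5 measuring 1.38 Å at the path's start, then C2-C5 measuring 1.41 Å in the transition structure, then C2-C5 measuring 1.49 Å at the end of the path.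

That leaves the new bond. The optimised product structure has C5-C3 of length 1.55 Å at the product end of the path, and the transition state has a C5-C3 length of 2.17 Å at the saddle point. The guess of 2.29 Å for C5-C3 proved 0.12 Å too long. The potential stands in for ωB97M-V/def2-TZVPD. One shift fitted to DFT on steps of this kind raised the energy of the separated reactants by four tenths of a kcal/mol.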